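`C1CC12[CH:7]=[CH:2][CH:5]=[CH:6]2.C[C:9](C1CC1)=[S:4]`

Which bonds have to be made and broken between C7, C6, C9 and S4 in `C1CC12[CH:7]=[CH:2][CH:5]=[CH:6]2.C[C:9](C1CC1)=[S:4]>>C[C@@:9]1(C2CC2)[C@H:7]2C3(CC3)[C@H:6]([CH:5]=[CH:2]2)[S:4]1`?

As drawn, from left to right, this step is a hetero-Diels-Alder reaction of a diene with a thiocarbonyl compound.

Two bonds form: C7-C9 and C6-S4. No bond is broken outright. C9-S4 drops to a single bond, C7-C2 drops to a single bond, C5-C6 drops to a single bond, and C2-C5 rises to a double bond.

What are the two molecules? The diene is a five-membered carbon ring with C7-C2 and C5-C6 as its double bonds, linked through C2-C5. Its fifth ring atom is a spiro carbon, bonded to C7 and C6 and shared with a three-membered ring. The partner is a thioketone, and C9 carries a methyl group and a cyclopropyl group beside S4.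

What sits at the diene's reacting atoms? C7 and C6 each bear one hydrogen and the spiro carbon.

What is new in the product? It is bicyclic: C9 and S4 form a new bridge between C7 and C6. C9 now bears S4 and C7 beside its methyl and cyclopropyl groups.

What shape does the saddle point have? There the reacting atoms form a ring of six atoms, and it is endo, with cyclopropyl as the reference group.

Harmonic frequencies, geometries and energies all come from B3LYP-D3(BJ)/def2-SVP, gas phase; both barriers are heights above the separated molecules; throughout this class two molecules meet at the saddle point.

A barrier with zero-point energy is the electronic barrier plus the change in the energy that vibrations retain at absolute zero.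

This step shows 8.2 kcal/mol as electronic barrier and 9.6 kcal/mol with zero-point energy, hence a correction of +1.4 kcal/mol.

Among 148 steps of this class the correction runs from +0.9 kcal/mol to +1.8 kcal/mol in four cases of five, with +1.4 kcal/mol as its median; the step told here lies inside that range.

With 1.4 kcal/mol added, the electronic barrier met the barrier with zero-point energy within 0.5 kcal/mol in at least four of five counted steps; the same serves for a further step of the class.

8.2 kcal/mol plus 1.4 kcal/mol makes 9.6 kcal/mol; computed: 9.6 kcal/mol; the gap, 0.0 kcal/mol, lies inside the margin.

How often such an estimate holds was counted on some computed cases of the class; for further cases it may hold less often.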